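What barrier do two kinds of calculation give for this step, does the step go with its class, and what do I allow for on a next step of that class?

Begin with the groups on the drawing, `C=C(C)[C:2]1([C:3](=C)C)[O:6][CH:4]1N>>C=C(C)[C:2](=[O:6])[CH:4](N)[C:3](=C)C`: C4 bears an amino group and one hydrogen, and C2 bears two isopropenyl groups, one of them attached through C3. This step is classed by the bonds that change in it: a carbon-carbon bond forms, a carbon-carbon bond breaks, a carbon-oxygen bond breaks and a carbon-oxygen single bond becomes a double bond; the other members are steps that start from one molecule, taken from two public data sets and computed anew, that share this pattern. The sorting looks at the changing bonds and at which of them share an atom, at nothing beyond in the molecule; the members hold up to 10 non-hydrogen atoms.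

Now take the reactant in full. It is an epoxide: C2, C4 and O6 make a three-membered ring, with C2 and C4 bonded to each other and O6 bridging them. C2 has no hydrogen, and its four bonds go to O6, C4, C3 and the attached carbon of the second isopropenyl group. C3 is an alkene carbon, with a methyl group and a double bond to a methylene end. The two isopropenyl groups are alike as drawn, and the one labelled at C3 is the one that shifts. One molecule goes in, one comes out, and reactant and product are isomers.

C2-C3 breaks and C4-C3 forms. On the oxygen side, C4-O6 breaks, which opens the epoxide, and C2-O6 rises to a double bond. At the saddle point the reacting atoms form a ring of four atoms. The product, `C=C(C)[C:2](=[O:6])[CH:4](N)[C:3](=C)C`, is an open-chain ketone: C2 is now a carbonyl carbon bearing the unlabelled isopropenyl group and C4, and C4 holds the amino group, its hydrogen and C3.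

Counted from the minimum at the reactant end of the path: electronic energies, gas phase, geometries from B3LYP-D3(BJ)/def2-SVP throughout. The barrier of this step: 40.6 kcal/mol at B3LYP-D3(BJ)/def2-SVP; 43.2 kcal/mol at ωB97M-V/def2-TZVP; the move, +2.6 kcal/mol. In its class, 107 steps computed alike, the same change comes to +3.0 kcal/mol in the median and to between +0.7 kcal/mol and +5.0 kcal/mol in eight of ten: this step lies inside that span. What carries over to a next step computed alike is the barrier at B3LYP-D3(BJ)/def2-SVP plus the class's median, with an allowance of 2.3 kcal/mol, as an estimate of the barrier at ωB97M-V/def2-TZVP: the sum lay that near in eight of ten or more of the steps counted. Left as it stands, this step's 40.6 kcal/mol at B3LYP-D3(BJ)/def2-SVP lies 2.6 kcal/mol from its barrier at ωB97M-V/def2-TZVP; the class's median added gives a sum of 43.6 kcal/mol, 0.4 kcal/mol away: within the allowance. This step is itself among the 107 steps counted.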